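Which bonds have to be made and broken to go from left to right in `COc1cccc([C:5](=[CH2:3])[CH2:1][S@@:9](C)=[O:6])c1>>COc1cccc([C:5]([CH2:3][O:6][S:9]C)=[CH2:1])c1`?

The step drawn here, read from left to right, is a [2,3]-sigmatropic rearrangement of an allylic sulfoxide or selenoxide (the Mislow-Evans type).

C3-O6 has to form and C1-S9 has to break. The left side is an allylic sulfoxide: S9 carries a methyl group, the oxygen O6 and the methylene carbon C1, and it is drawn as a stereocentre. C1 is joined to C5, and C5 is double-bonded to the terminal methylene carbon C3. C5 also bears a phenyl ring, which has a methoxy group meta to C5. The right side is a sulfenate ester: O6 is joined to C3 and to S9, and S9 has O6 and its methyl group as its two neighbours, with no stereo mark. C5-C1 rises to a double bond, which makes C1 the terminal methylene carbon of the product. C3-C5 drops to a single bond. S9-O6 drops to a single bond as well. At the saddle point the reacting atoms C1, C5, C3, O6 and S9 form a ring of five atoms.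

No structure was relaxed in a solvent model: each such model acts on the gas-phase geometries as they are; each barrier stands above the reactant at its lowest located minimum; all barriers rest on electronic energies from B3LYP-D3(BJ)/def2-SVP. In the gas phase this step's barrier is 15.0 kcal/mol; in a conductor-like polarizable continuum model of toluene it is 16.1 kcal/mol, and the shift is +1.1 kcal/mol. Among the steps counted for the class, 157 in all, a median shift of +1.5 kcal/mol is found, and a span of +1.0 kcal/mol to +1.8 kcal/mol for eight of ten; this step belongs to those counted and lies within that span. For a further step that belongs to this class, to get the barrier in the conductor-like model of toluene, add 1.5 kcal/mol to the one in the gas phase; the margin on that is 0.5 kcal/mol (so far does the span reach from its median); the margin is as wide as the shift scatters in the class and says nothing of a model's accuracy. Carried out on this step, the rule gives 15.0 kcal/mol plus 1.5 kcal/mol, that is 16.5 kcal/mol, and the calculation in the conductor-like model of toluene has 16.1 kcal/mol; the gap, 0.4 kcal/mol, lies inside the margin; had nothing been added, 1.1 kcal/mol would lie between the two. This step's gas-phase barrier is better taken from ωB97M-V/def2-TZVP, which on the same geometries gives 27.1 kcal/mol.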